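Which bonds change in this step, and how far apart do its barriers lie in two kinds of calculation on one set of geometries, with what allowance for a next step of its class? In `C[C:3](C)=[C:4]=O.CC(=O)[C:2]#[CH:7]>>CC(=O)[C:2]1=[CH:7][C:4](=O)[C:3]1(C)C`, the ketene carbon C3 bears two methyl groups, and its neighbour C4 bears the ketene oxygen through a carbon-oxygen double bond. On the alkyne, C2 bears an acetyl group, attached through the carbonyl carbon of that group, and the terminal carbon C7 bears a single hydrogen. As drawn, from left to right, this step is a [2+2] cycloaddition of a ketene with an alkyne to a cyclobutenone. The ketene brings its C3-C4 double bond to the reaction, and the alkyne brings its C7-C2 triple bond. Two bonds form, and each joins one molecule to the other. The new bond C3-C2 links the carbon with the two methyl groups to the carbon with the acetyl group. The new bond C4-C7 links the carbon with the oxygen to the carbon with the hydrogen. C3-C4 drops to a single bond, and C7-C2 drops to a double bond. What is new in the drawn product is a four-membered carbon ring with a ketone carbonyl in the ring and one double bond, and the acetyl group stands on that double bond. C3 now bears four carbons: its two methyl groups, C2 and C4. C4 is now the ring's carbonyl carbon, bonded to C3 and C7, and C7 keeps its hydrogen. Electronic energies in the gas phase, barriers from the separated molecules; both levels on geometries from B3LYP-D3(BJ)/def2-SVP. From B3LYP/def2-SVP to B3LYP-D3(BJ)/def2-SVP this step's barrier goes from 24.5 kcal/mol to 17.0 kcal/mol: by -7.5 kcal/mol. For that change the class's median is -6.5 kcal/mol over 51 steps computed alike; eight of ten lie between -8.1 kcal/mol and -4.7 kcal/mol; this step lies inside that span. For a next step of this class computed alike: add the class's median to the barrier at B3LYP/def2-SVP and allow for 1.8 kcal/mol: in eight of ten or more of these steps the sum lay that near the barrier at B3LYP-D3(BJ)/def2-SVP. For this step the sum is 18.0 kcal/mol and the barrier at B3LYP-D3(BJ)/def2-SVP 17.0 kcal/mol: 1.0 kcal/mol apart, within the allowance; with nothing added the two barriers lie 7.5 kcal/mol apart; this step is itself among the 51 steps counted.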